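`[CH2:8]=[S+:6][O-:2].COC(=O)[CH:9]=[CH2:7]>>COC(=O)[C@@H:9]1[O:2][S:6][CH2:8][CH2:7]1`

The step drawn here, read from left to right, is a 1,3-dipolar cycloaddition of a sulfine (a thiocarbonyl oxide) to an alkene.

Which groups sit at the reacting atoms? In the sulfine, C8 is a methylene end doubly bonded to S6, which bears a formal positive charge and is joined to O2, which bears a formal negative charge. In the alkene, C7 is a methylene end, and C9 bears one hydrogen and the methoxycarbonyl group.

Which bonds change? Two bonds form: C8-C7 joins the two methylene carbons, and O2-C9 joins the oxygen to the carbon bearing the ester group. C8-S6 drops to a single bond, and C7-C9 drops to a single bond.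

What is the product? Its five-membered ring holds O2, S6, C8, C7 and C9, both formal charges are gone, and C9 is a stereocentre. The transition state is exo, with the ester carbonyl group s-cis to the reacting C7-C9 double bond.

As its zero a barrier has the separated molecules; every barrier here is an electronic energy at B3LYP-D3(BJ)/def2-SVP; nothing was optimised in a solvent model: the gas-phase geometries are kept, and the energy in such a model is computed on them as they are. The barrier of this step is 4.9 kcal/mol in the gas phase, 6.9 kcal/mol in a conductor-like polarizable continuum model of acetonitrile, a shift of +2.0 kcal/mol with the change of medium. Looking at all 492 counted steps of this class, the median shift of the barrier is +2.5 kcal/mol; eight of ten lie between +1.2 kcal/mol and +3.6 kcal/mol; this step is one of the counted; it lies within that span. If a further step of this class is in question, to get the barrier in the conductor-like model of acetonitrile, add 2.5 kcal/mol to the one in the gas phase; the margin on that is 1.3 kcal/mol, the span's greatest distance from the median; no error of a continuum model is in that margin, only the spread of the shift; with 1.3 kcal/mol of margin on 2.5 kcal/mol, eight cases of ten share the sign of the shift, while its size runs from +1.2 kcal/mol to +3.6 kcal/mol. For the step at hand, 4.9 kcal/mol plus 2.5 kcal/mol gives 7.4 kcal/mol, and the calculation in the conductor-like model of acetonitrile has 6.9 kcal/mol, a distance of 0.5 kcal/mol, inside the margin; had nothing been added, 2.0 kcal/mol would lie between the two. A basis as small as def2-SVP describes oxidised sulfur poorly. B3LYP-D3(BJ)/def2-SVP puts this step's gas-phase barrier too low: on the same geometries ωB97M-V/def2-TZVP gives 16.5 kcal/mol.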